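Question: in the reaction `O=[N+]([O-])c1cccc([C:7]#[N+:4][S-:1])c1.C[C:3]#[C:5]Br>>C[c:3]1[c:7](-c2cccc([N+](=O)[O-])c2)[n:4][s:1][c:5]1Br`, which bonds change, where on the path does the transition state lie, and how high is the barrier?

Answer: take the reactant end of the path, with the two molecules as drawn. In `O=[N+]([O-])c1cccc([C:7]#[N+:4][S-:1])c1` a chain of atoms runs from C7 through N4 to S1: C7 and N4 share a triple bond, and N4 and S1 share a single bond. S1 has no other neighbour. C7 also carries an aryl ring, and that ring holds a nitro group in the meta position. In `C[C:3]#[C:5]Br` C3 and C5 share a triple bond; C3 carries a methyl group and C5 carries a bromine atom. C7 and S1 are the two ends of the chain in the first molecule, and C3 and C5 are the two atoms of the triple bond in the second.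

As drawn, from left to right, this step is a 1,3-dipolar cycloaddition of a nitrile sulfide to an alkyne.

Two bonds form in this step: C7-C3 and S1-C5. The product `C[c:3]1[c:7](-c2cccc([N+](=O)[O-])c2)[n:4][s:1][c:5]1Br` holds a five-membered ring. Its ring runs S1, N4, C7, C3, C5 and back to S1. The methyl group stays on C3, the bromine atom on C5 and the aryl ring on C7. C7-N4 and C3-C5, both triple as drawn in the reactants, are bonds of this ring in the product.

What is open is where the transition state lies, how high it stands, and what the two new bonds look like on the way. Two conventions apply to all the numbers below. Unless something else is named, an energy here is an electronic energy at B3LYP-D3(BJ)/def2-SVP in the gas phase, and a barrier is counted from the complex of the two partners. Charges are IAO charges and bond orders are Wiberg bond orders in the IAO basis.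

Where does the transition state lie? The transition state comes at 23% of the stretch of the path in which the bonds change. What do C7-C3 and S1-C5 look like there? At 23% of the stretch of the path in which the bonds change the electronic energy at B3LYP-D3(BJ)/def2-SVP in the gas phase is 19.6 kcal/mol above the complex of the two partners, with C7-C3 at 2.41 Å (bond order 0.19), S1-C5 at 2.65 Å (0.23). Judged by how far the bond changes have come, the transition state is early.

How high is the barrier? The calculation gives a 19.6 kcal/mol barrier in electronic energy above the complex of the two partners at B3LYP-D3(BJ)/def2-SVP in the gas phase, set beside a 20.4 kcal/mol barrier in electronic energy above the complex of the two partners at ωB97M-V/def2-TZVP//B3LYP-D3(BJ)/def2-SVP in the gas phase. The path has a single stage.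

The atoms to watch next are again C7, C3, S1 and C5. At 51% of the stretch of the path in which the bonds change the electronic energy at B3LYP-D3(BJ)/def2-SVP in the gas phase is 6.1 kcal/mol above the complex of the two partners, with C7-C3 at 2.01 Å (bond order 0.61), S1-C5 at 2.40 Å (0.60). The point at 51% of that stretch is not the path's end: its energy stands 79.8 kcal/mol above the minimum at the product end of the path. The step has a reaction energy in electronic energy between the minima at the two ends of the path at B3LYP-D3(BJ)/def2-SVP in the gas phase that comes to -73.7 kcal/mol. For steps of this kind the more reliable ωB97M-V/def2-TZVP puts the reaction energy about 8 kcal/mol lower than B3LYP-D3(BJ)/def2-SVP does, which would make it about -82 kcal/mol for this step.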